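`Br[C:8]#[N+:3][O-:4].C[C:1]1=[CH:9]C1`

Question: what does replacing the hydrogen on C8 of the dipole by bromine do to the barrier of its addition to the ring alkene, and what changes at the transition state?

Read the drawn structures to begin with. The alkene partner `C[C:1]1=[CH:9]C1` is common to the two reactions; its C1 carries a methyl group and its C9 a hydrogen, and the two sit in a ring of three carbons. The other partner is `Br[C:8]#[N+:3][O-:4]` in the bromo member and `[CH:8]#[N+:3][O-:4]` in the hydrogen member. The varied group stands on C8, an atom that takes on a new bond. C8-C1 forms and O4-C9 forms, and the reacting atoms make a ring of five atoms at the transition state. The bromo reaction as a whole is `Br[C:8]#[N+:3][O-:4].C[C:1]1=[CH:9]C1>>C[C@:1]12C[C@H:9]1[O:4][N:3]=[C:8]2Br`.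

The forecaster reasoned that bromine would pull down the empty orbitals of the dipole and that this should help the alkene to donate into it. It reasoned also, mistakenly, that the lone pairs of bromine would stiffen the linear dipole against the bending that the approach should require; a halogen on the carbon of a nitrile oxide, if anything, makes bending easier. The forecaster thought the bromine would be brought next to the methyl group on C1, and it judged this contact unfavourable. Because of the supposed stiffening, the forecaster expected the parent dipole to bend most readily. On balance it expected the hydrogen member to have the lower barrier, with the bromo member expected above it by a small gap.

For the energies, what follows is electronic energy at ωB97M-V/def2-TZVP on geometries from B3LYP-D3(BJ)/def2-SVP in the gas phase wherever nothing else is named, with each barrier counted from the separated molecules. On the order of the two members, the blind forecast that the hydrogen member would have the lower barrier does not hold: the barrier in electronic energy above the separated molecules at ωB97M-V/def2-TZVP//B3LYP-D3(BJ)/def2-SVP in the gas phase for the hydrogen member, 13.4 kcal/mol, is higher than that for the bromo member, 9.3 kcal/mol. In the calculation, the barrier in electronic energy above the separated molecules at ωB97M-V/def2-TZVP//B3LYP-D3(BJ)/def2-SVP in the gas phase of the bromo member lies 4.1 kcal/mol below that of the hydrogen member. As to the size of the gap, the blind forecast of 1.5 kcal/mol for the gap by which the hydrogen member would lie below the other, both barriers taken in electronic energy above the separated molecules at ωB97M-V/def2-TZVP//B3LYP-D3(BJ)/def2-SVP in the gas phase, came out 5.6 kcal/mol too large.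

Now the transition states. The varied group stands on C8. The bond to ask about next is C8-C1, and the optimised structures answer: C8-C1 at the transition state of the bromo member, 2.37 Å, is longer than that bond at the transition state of the hydrogen member, 2.26 Å. For everything else at this point, the bond orders are of Wiberg's kind, in the IAO basis and the charges are IAO charges, at B3LYP-D3(BJ)/def2-SVP. Beyond that one distance, the two members are about the same in the O4-C9 distance, the charge on C8, the charge on O4, the charge on C1 and the charge on C9, all at the transition state. On the evenness of the two new bonds, at the transition state of the bromo member, C8-C1 and O4-C9 are about equally far along. On position along the path, the transition state is early in both members. Where each step ends is computed too: the reaction energy in electronic energy between the separate, relaxed molecules of the two sides at ωB97M-V/def2-TZVP//B3LYP-D3(BJ)/def2-SVP in the gas phase for the bromo member, -81.2 kcal/mol, is lower than that for the hydrogen member, -71.8 kcal/mol.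

Which C8-C1 distance goes with which barrier?

In this pair the lower barrier in electronic energy above the separated molecules at ωB97M-V/def2-TZVP//B3LYP-D3(BJ)/def2-SVP in the gas phase goes with the longer C8-C1 distance at the transition state.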